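The reactant is an open chain in which a primary amide is joined through a methylene group to an alkene carbon that bears a methyl group; the other alkene carbon carries an amino group. The product is a cyclopropanone whose quaternary ring carbon holds the methyl group and a carbon with two amino groups. The labelled reaction is `C/[C:3](C[C:2](=O)[NH2:5])=[CH:7]\N>>C[C:3]1([CH:7](N)[NH2:5])C[C:2]1=O`. C2-C3 forms, N5-C7 forms and C2-N5 breaks, and the reacting atoms form a ring of four atoms at the transition state.

Bond by bond, the Wiberg order (IAO basis, at B3LYP-D3(BJ)/def2-SVP) at the reactant end of the path, then at the transition state, then at the product end: C2-C3 0.01, 0.58, 0.94; N5-C7 0.01, 0.55, 1.01; C2-N5 1.22, 0.78, 0.00; C3-C7 1.74, 1.08, 0.95. C2-C3 joins the carbonyl carbon of the amide to the methyl-bearing alkene carbon and closes the three-membered ring, whereas C2-N5 is the amide bond itself; of the bonds that form or break, C2-C3, which forms, has come furthest at the transition state, 62% of its change in bond order, and C2-N5, which breaks, least, 36%. The synchronicity at the transition state is 0.85: it is counted only over the bonds that form or break (C2-C3, N5-C7 and C2-N5), not over those that only change their order, and 1 would mean that all of them have gone through the same share of their change in bond order.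

Atom by atom, the IAO charge, at B3LYP-D3(BJ)/def2-SVP, in e at the reactant end of the path, the transition state, the product end: C2 0.43, 0.38, 0.38; N5 -0.49, -0.41, -0.57; C7 -0.05, 0.13, 0.11; C3 -0.08, -0.13, -0.04. C7 is the alkene carbon that carries the amino group and one hydrogen, and in the product it holds the amide nitrogen N5 as well; on the way to the transition state C7 has become more positive by 0.18 e: the largest such shift among the labelled atoms. The Wiberg orders of an atom's own changing bonds, summed at the reactant end of the path, then at the transition state, then at the product end: C7 (N5-C7 and C3-C7): 1.75, 1.63, 1.96, with its lowest value at the transition state.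

The transfer of the amide nitrogen N5 to C7 and the closure of the cyclopropanone ring take place in the same step, for which the calculation gives a 71.9 kcal/mol barrier in electronic energy above the minimum at the reactant end of the path at ωB97M-V/def2-TZVP//B3LYP-D3(BJ)/def2-SVP in the gas phase.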